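Picture yourself with nothing but two drawn structures, `[NH:3]=[C:6]1C[CH2:4]1` and `[CH2:1]=[CH:8]N`, and a list of the bonds that change. The forecaster thought at once of a group transfer of the ene type running through a ring of six atoms. It reasoned that all four bond changes would be coupled in one transition state.

Let us fix the names and read the drawing. In what comes next, partner A is `[NH:3]=[C:6]1C[CH2:4]1`, which bears N3, C4, C6 and H3, and partner B is `[CH2:1]=[CH:8]N`, which bears C1 and C8. What has to happen? H3 sits on the imine nitrogen N3, and the N3-H3 bond breaks. The hydrogen goes to the methylene end of the alkene, where C1-H3 forms. In the three-membered ring, C4-C6 breaks, and the freed carbon attaches to the amine-bearing carbon, where C8-C4 forms. C1-C8 drops to a single bond, and C6 and N3 end as the cyano group of the open chain `[CH3:1][CH:8](N)[CH2:4]C[C:6]#[N:3]`. Count the atoms that take part: H3, N3, C6, C4, C8 and C1. That is the ring of six.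

How did the forecaster go on from there? It reasoned that opening the small ring and gaining a cyano group should release a great deal of energy. The forecaster argued that this should pull the transition state toward the reactant side in the bond-forming coordinate, so that the new carbon-carbon bond would still be long there. For the hydrogen it thought otherwise. The forecaster reasoned that the transfer from nitrogen to carbon would need real progress before the cyano group could form, so that the nitrogen-hydrogen bond should be appreciably stretched.

And the barrier? The forecaster judged that the polarity of the two molecules would be poorly matched. It reasoned that the amino group should help the delivery of hydrogen to the methylene end but would do little for the carbon-carbon bond. The forecaster thought that the imine nitrogen would give up its hydrogen reluctantly. It argued that a sigma bond of a small ring should be a costlier component than an allylic carbon-hydrogen bond. The forecaster concluded that the climb would be a hard one. Weighing hydrogen motion against carbon-carbon bonding, the forecaster pictured a transition state that would be central.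

Now to the calculation. What does the saddle point look like? The calculation gives lengths of 1.24 Å for C1-H3 and 2.60 Å for C8-C4 and 1.47 Å for N3-H3 and 1.81 Å for C4-C6 at the transition state. You need reference points for the breaking bonds: the path starts from an N3-H3 distance of 1.03 Å at the reactant end of the path and a C4-C6 distance of 1.48 Å. For the forming bonds, it finishes with a C8-C4 distance of 1.54 Å at the product end of the path and a C1-H3 distance of 1.10 Å.

How far has each bond come? One convention to begin with: by bond order is meant the Wiberg bond order in the IAO basis, by charge the IAO charge, at B3LYP-D3(BJ)/def2-SVP. On that scale N3-H3 has covered 66% of the way to its product bond order at the transition state, and C1-H3 has covered 61% of the way to its product bond order. For the two carbon-carbon bonds, C4-C6 has covered 45% of the way to its product bond order, and C8-C4 has covered 25% of the way to its product bond order. On the relation between hydrogen transfer and carbon-carbon bonding, C1-H3 is further along than C8-C4 at the transition state, and along the path C8-C4 lags behind N3-H3. Over the whole set, the four forming and breaking bonds have made 49% of their change in bond order on average at the transition state. As for the shape of the path, the path runs in one stage.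

How high is the climb? A second convention is due here: energies are given in electronic energy at M06-2X/def2-TZVP//B3LYP-D3(BJ)/def2-SVP in the gas phase, unless something else is named, and a barrier is counted from the complex of the two partners. The calculation gives a barrier of 44.2 kcal/mol in electronic energy above the complex of the two partners at M06-2X/def2-TZVP//B3LYP-D3(BJ)/def2-SVP in the gas phase. For the other side of the hill it gives a reaction energy of -54.1 kcal/mol in electronic energy between the minima at the two ends of the path at M06-2X/def2-TZVP//B3LYP-D3(BJ)/def2-SVP in the gas phase.

Where does the cost sit? A split of the energy between the two molecules tells you: the 65.0 kcal/mol of electronic energy to distort partner A, the 12.5 kcal/mol of electronic energy to distort partner B and the electronic interaction energy of -44.6 kcal/mol between them add up to the barrier of 32.9 kcal/mol in electronic energy above the separated molecules at B3LYP-D3(BJ)/def2-SVP in the gas phase.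

That leaves the verdicts, item by item. On the new carbon-carbon bond: the blind forecast of 2.20 Å for C8-C4 at the transition state came out 0.40 Å too short. On the bond from nitrogen to hydrogen: the forecast of 1.30 Å for N3-H3 came out 0.17 Å too short. On the place of the transition state along the path: the blind forecast that the transition state would be central holds: this is a central transition state. On the barrier: the blind forecast of 38.0 kcal/mol for the barrier in electronic energy above the complex of the two partners at M06-2X/def2-TZVP//B3LYP-D3(BJ)/def2-SVP in the gas phase came out 6.2 kcal/mol too low.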